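Which bonds change in the step `COCN1[CH2:1][CH:2]=[CH:9][CH2:4]1>>COCn1[cH:1][cH:2][cH:9][cH:4]1.[H][H]`, and what barrier does it carry?

The bond to be made is H1-H4, and the bonds to be broken are H1-C1 and C4-H4. As drawn, from left to right, this step is a loss of dihydrogen from a five-membered ring (a 1,4-elimination across the ring).

The reactant `COCN1[CH2:1][CH:2]=[CH:9][CH2:4]1` is a five-membered ring of one nitrogen and four carbons, read round the ring as nitrogen, C1, C2, C9, C4 and back to nitrogen. C1 and C4 are the two ring carbons bonded to nitrogen. Each is a methylene carbon: C1 bears H1 and one other hydrogen, and C4 bears H4 and one other hydrogen. C2 and C9 each bear one hydrogen and are joined by the ring's one double bond. C1 and C4 are not bonded to each other, so the two departing hydrogens start on separate carbons, with nitrogen between those carbons on one side of the ring and C2 and C9 on the other. The nitrogen also carries a methoxymethyl group: a methylene carbon bonded to nitrogen and to oxygen, with a methyl group on that oxygen. This chain has no labelled atom, and none of its bonds is among those that change.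

Two molecules leave the step: dihydrogen, whose one bond is H1-H4, and `COCn1[cH:1][cH:2][cH:9][cH:4]1`, a pyrrole that still carries the methoxymethyl group on nitrogen. In that ring C1-C2 rises to a double bond, C9-C4 rises to a double bond, and C2-C9 drops to a single bond; C1 and C4 now bear one hydrogen each.

The geometries come from B3LYP-D3(BJ)/def2-SVP; the barriers, electronic energies in the gas phase, count from the reactant at its lowest located minimum. The barrier of this step: 49.7 kcal/mol at B3LYP/def2-SVP; 47.8 kcal/mol at B3LYP-D3(BJ)/def2-SVP; the move, -1.9 kcal/mol. Its class, 149 steps computed alike, has a median of -1.5 kcal/mol for that change, with eight of ten from -2.1 kcal/mol to -0.9 kcal/mol: this step lies inside that span. For a next step of this class computed alike: add the class's median to the barrier at B3LYP/def2-SVP and allow for 0.6 kcal/mol: so near the sum came to the barrier at B3LYP-D3(BJ)/def2-SVP in eight of ten or more of these steps. For this step the sum is 48.2 kcal/mol and the barrier at B3LYP-D3(BJ)/def2-SVP 47.8 kcal/mol: 0.4 kcal/mol apart, within the allowance.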